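Let us start with what is drawn on the board. The reactant `O=C(C(F)(F)F)[C@H:4]1C[CH:7]=[CH:6][CH:5]=[CH:8]1` is a six-membered ring with a conjugated diene running from C8 through C5 and C6 to C7. C4 is the saturated carbon next to C8, and it carries both the hydrogen H4 and the trifluoroacetyl group. In the product `O=C(C(F)(F)F)[C:4]1=[CH:8][CH:5]=[CH:6][CH2:7]C1` that hydrogen stands on C7. The H4-C4 bond breaks and the H4-C7 bond forms. C4-C8 rises to a double bond, C8-C5 drops to a single bond, C5-C6 rises to a double bond and C6-C7 drops to a single bond. The carbonyl group now sits directly on a diene carbon.

What would we say with no computer at hand? The forecaster reasoned that a hydrogen shift of this kind across a six-membered ring is intrinsically costly. It expected the trifluoroacetyl group to help somewhat, because it should weaken the bond from C4 to the hydrogen. The forecaster thought that the developing double bond at C4 would begin to conjugate with the carbonyl at the saddle point. For the reaction energy, the forecaster argued that the extended conjugation in the product should make the step favourable.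

Now we need a convention for our energies: barriers are counted from the reactant at its lowest located minimum; unless something else is named they are given in electronic energy, in the gas phase, at ωB97M-V/def2-TZVP//B3LYP-D3(BJ)/def2-SVP. For the saddle point of this step, with the carbonyl group s-trans to the developing C4-C8 double bond, we write down a 40.0 kcal/mol barrier in electronic energy above the reactant at its lowest located minimum at ωB97M-V/def2-TZVP//B3LYP-D3(BJ)/def2-SVP in the gas phase. On the height of that climb, the blind forecast of 36.0 kcal/mol for the barrier in electronic energy above the reactant at its lowest located minimum at ωB97M-V/def2-TZVP//B3LYP-D3(BJ)/def2-SVP in the gas phase lies 4.0 kcal/mol under the calculated value. Across the step as a whole we obtain a -5.7 kcal/mol reaction energy in electronic energy between the separate, relaxed molecules of the two sides at ωB97M-V/def2-TZVP//B3LYP-D3(BJ)/def2-SVP in the gas phase. The blind forecast of -7.0 kcal/mol for the reaction energy in electronic energy between the separate, relaxed molecules of the two sides at ωB97M-V/def2-TZVP//B3LYP-D3(BJ)/def2-SVP in the gas phase lies 1.3 kcal/mol under the calculated value and counts as a hit.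

Where do we start counting? Taking the other starting point, we get a 39.9 kcal/mol barrier in electronic energy above the minimum at the reactant end of the path at ωB97M-V/def2-TZVP//B3LYP-D3(BJ)/def2-SVP in the gas phase.

Next we keep the geometries and change the level: with the saddle point and the minima on both sides kept as optimised at B3LYP-D3(BJ)/def2-SVP, the barrier in electronic energy above the reactant at its lowest located minimum in the gas phase comes to 37.2 kcal/mol at B3LYP-D3(BJ)/def2-SVP, 35.4 kcal/mol at PBE0-D3(BJ)/def2-SVP, 39.7 kcal/mol at ωB97X-D/def2-SVP and 40.0 kcal/mol at ωB97M-V/def2-TZVP. Against the geometry's own level, in electronic energy in the gas phase, the change from B3LYP-D3(BJ)/def2-SVP to PBE0-D3(BJ)/def2-SVP//B3LYP-D3(BJ)/def2-SVP lowers the barrier, counted from the reactant at its lowest located minimum, by 1.9 kcal/mol. And for the remaining functional in the small basis, in electronic energy in the gas phase, the change from B3LYP-D3(BJ)/def2-SVP to ωB97X-D/def2-SVP//B3LYP-D3(BJ)/def2-SVP raises the barrier, counted from the reactant at its lowest located minimum, by 2.4 kcal/mol.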